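Start with the groups around the reacting atoms, as drawn in this step: `C/[N:3]=[C:1](C(F)(F)F)/[CH:2]=[CH:7]\[O:5][SiH:4](C)C>>C[N:3](/[C:1](C(F)(F)F)=[CH:2]\[CH:7]=[O:5])[SiH:4](C)C`. The step drawn here, read from left to right, is a 1,5-shift of a silyl group from oxygen to nitrogen. What sits on the left? You see an open chain with an imine at one end and a silyl enol ether at the other. N3 carries a methyl group and a double bond to C1. C1 carries a trifluoromethyl group and a single bond to C2. C2 and C7 share a carbon-carbon double bond, each with one hydrogen, and C7 is bonded to O5. O5 is bonded to Si4, and Si4 carries one hydrogen and two methyl groups. And on the right? You see an open chain again, now an enamine with an aldehyde at its end. N3 is a neutral nitrogen with three partners: the methyl group, C1 and Si4. C7 bears a hydrogen and a double bond to O5, and O5 has no other partner. Which bonds are new, and which are gone? N3-Si4 forms and O5-Si4 breaks. Along the chain, C1-C2 rises to a double bond and C7-O5 rises to a double bond, while N3-C1 drops to a single bond and C2-C7 drops to a single bond. Reaction energies are differences between the reactant and the product, each at its lowest located minimum; all energies are electronic energies in the gas phase; the geometries come from B3LYP-D3(BJ)/def2-SVP and stay the same at both levels. From B3LYP-D3(BJ)/def2-SVP to B3LYP-D3(BJ)/def2-TZVP this step's reaction energy goes from 0.3 kcal/mol to 2.2 kcal/mol; that is a shift of +1.9 kcal/mol. For this class (38 counted steps), the shift has a median of +1.5 kcal/mol, eight of ten from +1.1 kcal/mol to +2.2 kcal/mol; not among those counted, this step lies inside that span. On a further step of the class, its reaction energy at B3LYP-D3(BJ)/def2-SVP plus 1.5 kcal/mol stands for the one at B3LYP-D3(BJ)/def2-TZVP; 0.7 kcal/mol is the margin, that span's farthest reach from its median; it is the shift's spread that the margin measures: how near either level comes to the true value is another matter. This step by the rule: 0.3 kcal/mol plus 1.5 kcal/mol comes to 1.8 kcal/mol; at B3LYP-D3(BJ)/def2-TZVP the calculation gives 2.2 kcal/mol; the two values lie 0.4 kcal/mol apart, inside the margin; the rule aside, 1.9 kcal/mol separates the value at B3LYP-D3(BJ)/def2-SVP from the value at B3LYP-D3(BJ)/def2-TZVP.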